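Start from what is drawn, `C[S:2]C.C1CC1[C:6](=[O:5])[O:1][OH:8]>>C[S:2](C)=[O:8].C1CC1[C:6]([OH:5])=[O:1]`, and ask what sits where. Sulfur S2 carries two methyl groups. On the other partner, C6 carries a three-membered carbon ring, a double bond to O5 and a single bond to O1; O1 is bonded to O8, and O8 carries H8. Which bonds have to change? S2-O8 forms and H8-O5 forms, while O8-H8 breaks and O8-O1 breaks. O1-C6 rises to a double bond and C6-O5 drops to a single bond. The step drawn here, read from left to right, is an oxidation of a sulfide or thiophene at sulfur by a peracid.

What has to be known before a barrier for this step can be quoted? The origin of the structures, for one. The saddle point and the minima on both sides were optimised at B3LYP-D3(BJ)/def2-SVP, and every other level named in this text is a single point on those geometries. The level is B3LYP-D3(BJ)/def2-SVP in the gas phase and the energies are given in electronic energy, unless something else is named; a barrier is counted from the separated molecules.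

So how much does the barrier depend on the level that is asked? Take the basis set alone, with the name of the functional kept. Set against B3LYP-D3(BJ)/def2-SVP, B3LYP-D3(BJ)/6-31G(d)//B3LYP-D3(BJ)/def2-SVP moves the barrier, counted from the separated molecules, by 0.7 kcal/mol, which counts as about the same, both in electronic energy in the gas phase. And with the other basis set of that family of levels? Set against B3LYP-D3(BJ)/def2-SVP, B3LYP-D3(BJ)/def2-TZVP//B3LYP-D3(BJ)/def2-SVP moves the barrier, counted from the separated molecules, by 0.4 kcal/mol, which counts as about the same, both in electronic energy in the gas phase. Two levels with other functionals remain, and each has to be asked on its own. Set against B3LYP-D3(BJ)/def2-SVP, PBE0-D3(BJ)/def2-TZVP//B3LYP-D3(BJ)/def2-SVP raises the barrier, counted from the separated molecules, by 3.4 kcal/mol, both in electronic energy in the gas phase. For the last of them, set against B3LYP-D3(BJ)/def2-SVP, ωB97X-D/6-311+G(d,p)//B3LYP-D3(BJ)/def2-SVP raises the barrier, counted from the separated molecules, by 7.9 kcal/mol, both in electronic energy in the gas phase.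

Shifts alone leave the reader with differences. What are the barriers themselves? On the geometries optimised at B3LYP-D3(BJ)/def2-SVP, the saddle point's and those of the minima on both sides, the barrier in electronic energy above the separated molecules in the gas phase comes to 4.6 kcal/mol at B3LYP-D3(BJ)/def2-SVP, 5.3 kcal/mol at B3LYP-D3(BJ)/6-31G(d), 4.2 kcal/mol at B3LYP-D3(BJ)/def2-TZVP, 8.0 kcal/mol at PBE0-D3(BJ)/def2-TZVP and 12.5 kcal/mol at ωB97X-D/6-311+G(d,p).

One more quantity remains to be asked for: what lies between the two sides of the step once the molecules have relaxed apart? The geometry's own level brings a -29.8 kcal/mol reaction energy in electronic energy between the separate, relaxed molecules of the two sides at B3LYP-D3(BJ)/def2-SVP in the gas phase. The first single point brings a -30.0 kcal/mol reaction energy in electronic energy between the separate, relaxed molecules of the two sides at B3LYP-D3(BJ)/6-31G(d)//B3LYP-D3(BJ)/def2-SVP in the gas phase. The next one brings a -44.9 kcal/mol reaction energy in electronic energy between the separate, relaxed molecules of the two sides at B3LYP-D3(BJ)/def2-TZVP//B3LYP-D3(BJ)/def2-SVP in the gas phase. With the third comes a -45.1 kcal/mol reaction energy in electronic energy between the separate, relaxed molecules of the two sides at PBE0-D3(BJ)/def2-TZVP//B3LYP-D3(BJ)/def2-SVP in the gas phase. The last entry is a -34.3 kcal/mol reaction energy in electronic energy between the separate, relaxed molecules of the two sides at ωB97X-D/6-311+G(d,p)//B3LYP-D3(BJ)/def2-SVP in the gas phase. Outside that comparison, for steps of this kind the more reliable ωB97M-V/def2-TZVP puts the reaction energy about 10 kcal/mol lower than ωB97X-D/6-311+G(d,p) does, which would make it about -44 kcal/mol for this step.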